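Question: in the step `N#C[C:6]#[N+:7][O-:2].CC/[CH:9]=[CH:3]/[N+](=O)[O-]>>CC[C@@H:9]1[O:2][N:7]=[C:6](C#N)[C@H:3]1[N+](=O)[O-]`, which bonds have to be made, which change their order, and what does the barrier come to in two kinds of calculation? Two bonds have to be made, C6-C3 and O2-C9, while C6-N7 drops to a double bond and C3-C9 drops to a single bond. The step drawn here, read from left to right, is a 1,3-dipolar cycloaddition of a nitrile oxide to an alkene. The nitrile oxide is a short chain with a cyano group at one end. That cyano group stands on C6, and C6 is joined to N7 by a triple bond. N7 bears a formal positive charge, and O2, singly bonded to N7, bears a formal negative charge. C6 and O2 are thus the two ends of the dipole, with N7 between them. The alkene has a double bond between C3 and C9, and each of these carbons bears one hydrogen. C3 also bears a nitro group, C9 an ethyl group, and the two groups are drawn trans across the double bond. The pairing as drawn joins the cyano-bearing carbon C6 to the nitro-bearing carbon C3, and the oxygen O2 to the ethyl-bearing carbon C9. O2 is drawn singly bonded to N7 on both sides of the arrow. The bonds inside the cyano, nitro and ethyl groups stay as they are. New in the product is a five-membered ring of O2, N7, C6, C3 and C9: the formal charges on N7 and O2 are gone, C6 bears the cyano group, and C3 and C9 are stereocentres bearing the nitro group and the ethyl group. Counted from the separated molecules: electronic energies, gas phase, geometries from B3LYP-D3(BJ)/def2-SVP throughout. 10.8 kcal/mol at B3LYP-D3(BJ)/def2-SVP, 14.0 kcal/mol at ωB97M-V/def2-TZVP: this step's barrier moves by +3.2 kcal/mol between the two. In its class, 1,453 steps computed alike, the same change comes to +4.9 kcal/mol in the median and to between +3.8 kcal/mol and +5.7 kcal/mol in eight of ten: this step lies under the lower end of that span. For a next step of this class computed alike: add the class's median to the barrier at B3LYP-D3(BJ)/def2-SVP and allow for 1.1 kcal/mol: so near the sum came to the barrier at ωB97M-V/def2-TZVP in eight of ten or more of these steps. For this step the sum is 15.7 kcal/mol and the barrier at ωB97M-V/def2-TZVP 14.0 kcal/mol: 1.7 kcal/mol apart, outside the allowance.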